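`C[C:9]1=[CH:2][CH2:7][C:10](c2ccc(C#N)cc2)=[CH:4][CH2:3]1`

Two groups stand next to the reacting atoms here: a methyl group on C9 and a benzene ring on C10, and that benzene ring carries a cyano group at the position opposite its link to C10. The reaction as drawn is `C[C:9]1=[CH:2][CH2:7][C:10](c2ccc(C#N)cc2)=[CH:4][CH2:3]1>>C[c:9]1[cH:2][cH:7][c:10](-c2ccc(C#N)cc2)[cH:4][cH:3]1.[H][H]`. The step drawn here, read from left to right, is a loss of dihydrogen from a cyclohexa-1,4-diene to an arene. The six-membered ring of the diene runs C9, C2, C7, C10, C4, C3 and back to C9. It holds two double bonds, C2-C9 and C4-C10, and two methylene carbons, C7 and C3, which stand opposite each other in the ring. C7 lies between C2 and C10, so one of its neighbours is the carbon that bears the benzene ring. C3 lies between C4 and C9, so one of its neighbours is the carbon that bears the methyl group. C2 and C4 each bear one hydrogen. Each methylene carbon bears two hydrogens, and one from each takes part: H7 on C7 and H3 on C3. The C7-H7 and C3-H3 bonds break and the H7-H3 bond forms, so these two hydrogens leave as one molecule of dihydrogen, `[H][H]`. Within the ring, C7-C2, C7-C10, C9-C3 and C3-C4 gain double-bond character, and C2-C9 and C4-C10 give up double-bond character. What is new in the product, `C[c:9]1[cH:2][cH:7][c:10](-c2ccc(C#N)cc2)[cH:4][cH:3]1`, is a second benzene ring, made from the six ring carbons of the diene, with one hydrogen on each of C7 and C3. Geometries from B3LYP-D3(BJ)/def2-SVP; on them electronic energies in the gas phase, barriers from the reactant at its lowest located minimum. This step's barrier is 50.9 kcal/mol at M06-2X/def2-TZVP and 50.0 kcal/mol at ωB97M-V/def2-TZVP: it moves by -0.9 kcal/mol. That move has a median of -0.7 kcal/mol in its class (73 steps computed alike) and runs from -0.9 kcal/mol to -0.4 kcal/mol in eight of ten: this step lies at the lower edge of that span. In eight of ten or more of these steps the class's median, added to the barrier at M06-2X/def2-TZVP, gave the barrier at ωB97M-V/def2-TZVP to within 0.3 kcal/mol: on a next step of the class computed alike allow for that much. Held against this step: the sum, 50.2 kcal/mol, lies 0.2 kcal/mol from the barrier at ωB97M-V/def2-TZVP, 50.0 kcal/mol: inside the allowance.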